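As drawn, the reactant is an open chain in which two imine groups, each with one hydrogen on its nitrogen, stand on neighbouring carbons, one of these carbons bearing a methyl group and the other a run of three methylene groups that ends in a primary amino group: `[H]/N=C(C)\[C:6](C[CH2:1][CH2:8][NH2:2])=[N:7]/[H]>>[H]/N=C(/C)[C:6]1([NH2:7])C[CH2:1]1.[NH:2]=[CH2:8]`. This step is classed by the bonds that change in it: a carbon-carbon bond forms, a hydrogen-nitrogen bond forms, a carbon-carbon bond breaks, a hydrogen-nitrogen bond breaks, a carbon-nitrogen single bond becomes a double bond and a carbon-nitrogen double bond becomes a single bond; the other members are steps that start from one molecule, taken from two public data sets and computed anew, that share this pattern. The sorting looks at the changing bonds and at which of them share an atom, at nothing beyond in the molecule; the members hold up to 10 non-hydrogen atoms.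

C6 is an imine carbon: it carries N7, the neighbouring imine carbon with its methyl group, and the unlabelled methylene group that links it to C1. C1 is the next methylene group along the chain and is bonded to C8, the methylene carbon that bears the amino nitrogen N2. H2 is one of the two hydrogens on N2, and N7 bears a single hydrogen. The C1-C6 bond forms and the C8-C1 bond breaks. The N2-H2 bond breaks and the N7-H2 bond forms. In the same step, C8-N2 rises to a double bond and C6-N7 drops to a single bond. At the saddle point the reacting atoms form a ring of six atoms, linked as C6, N7, H2, N2, C8, C1. One molecule gives two. One product has as its new feature a ring of three carbons, made up of C6, C1 and the methylene group between them, and C6 now bears an amino group. The other product is methanimine, made of C8, N2 and their hydrogens.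

Measured from the minimum at the reactant end of the path, the two barriers share one level, B3LYP-D3(BJ)/def2-SVP, which also gave geometries and harmonic frequencies; the gas counts as ideal, 1 atm, 298.15 K; in this class one molecule passes through the saddle point. To the electronic barrier are added the changes in zero-point energy and thermal enthalpy and the entropy term, which is minus the temperature times the change in entropy. For this step the calculation gives 68.9 kcal/mol in electronic energy and 65.8 kcal/mol in free energy: its correction is -3.1 kcal/mol. The class is counted over 39 steps: their median correction is -3.1 kcal/mol, and four in five of them fall between -4.5 kcal/mol and -2.0 kcal/mol; the step told here lies inside that range. An estimate for a further step of the class: its electronic barrier with 3.1 kcal/mol taken off, give or take 1.4 kcal/mol; at least four counted steps in five bear that out. Checked on this step itself: 65.8 kcal/mol from the rule, 65.8 kcal/mol from the calculation, a distance of 0.0 kcal/mol, inside the margin. B3LYP-D3(BJ)/def2-SVP puts this step's electronic barrier too low: on the same geometries ωB97M-V/def2-TZVP gives 78.5 kcal/mol.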